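`Clc1ccc([N:5]=[N+:3]=[N-:9])cc1.C[C:8](C)=[CH2:2]`

Look at the two molecules the way the forecaster did, with nothing but the drawings in hand. The forecaster thought at once of a three-atom unit closing onto a two-atom unit in the same step. It reasoned that the barrier would be the price of bending the nitrogen chain and pyramidalizing the alkene carbons while the new bonds were still long.

What did that lead to for the two new bonds? The forecaster reasoned that the alkene's larger coefficient would sit on the methylene carbon C2, and that this would pair with the far nitrogen N9. It expected the contact between C8 and N5 to be the more encumbered one, since C8 carries two methyl groups and N5 carries the aryl ring. The forecaster concluded that N9-C2 should be the shorter contact at the saddle point and N5-C8 the longer one.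

And the height of the barrier? The forecaster judged the alkene to be unactivated, and it thought that the two methyl groups would add resistance without electronic help. It assumed that the chlorine on the ring would perturb the nitrogen chain only mildly. A sluggish reaction was therefore expected. Because the forming bonds would still be long and the alkene only partly pyramidalized, the forecaster pictured a central transition state.

Now to the calculation, and you need names before anything else: partner A is `[N-:9]=[N+:3]=[N:5]c1ccc(Cl)cc1`, which bears N3, N5 and N9, and partner B is `[CH2:2]=[C:8](C)C`, which bears C2 and C8. As drawn, N5-C8 forms and N9-C2 forms, so a five-membered ring with three nitrogens closes in `CC1(C)CN=NN1c1ccc(Cl)cc1`. In the optimised saddle point the reacting atoms form a ring of five atoms, and the path has a single stage.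

How long is the bond at the carbon with the two methyl groups? The optimised structure has N5-C8 measuring 2.26 Å at the transition state. On that distance, the forecast of 2.40 Å for N5-C8 came out 0.14 Å too long, which counts as a hit. What about the methylene end? There you find N9-C2 measuring 2.07 Å. The forecast of 2.12 Å for N9-C2 came out 0.05 Å too long, which counts as a hit.

Before you ask how high the climb is, fix the convention: barriers are counted from the complex of the two partners; unless something else is named they are given in electronic energy, in the gas phase, at ωB97M-V/def2-TZVP//B3LYP-D3(BJ)/def2-SVP. Splitting the climb between the molecules, the calculation assigns 22.8 kcal/mol of electronic energy to distort partner A into its transition-state shape at B3LYP-D3(BJ)/def2-SVP in the gas phase. The alkene takes 8.7 kcal/mol of electronic energy to distort partner B into its transition-state shape at B3LYP-D3(BJ)/def2-SVP in the gas phase. Against these two costs stands an electronic interaction energy of -18.2 kcal/mol between the two distorted partners at the transition state at B3LYP-D3(BJ)/def2-SVP in the gas phase. The climb itself comes out as a barrier of 25.4 kcal/mol in electronic energy above the complex of the two partners at ωB97M-V/def2-TZVP//B3LYP-D3(BJ)/def2-SVP in the gas phase. As for that height, the blind forecast of 22.0 kcal/mol for the barrier in electronic energy above the complex of the two partners at ωB97M-V/def2-TZVP//B3LYP-D3(BJ)/def2-SVP in the gas phase came out 3.4 kcal/mol too low.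

One question remains: how far have the new bonds come at the saddle point? You need a definition here: by bond order is meant the Wiberg bond order in the IAO basis, at B3LYP-D3(BJ)/def2-SVP. For the first of them, N5-C8 has made 28% of its change in bond order at the transition state, and for the second, N9-C2 has made 41% of its change in bond order. Averaged, the two forming bonds have made 34% of their change in bond order on average. Concerning the position along the path, the blind forecast that the transition state would be central does not hold: the transition state is early.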